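`Fc1ccccc1[C:6]#[N+:3][S-:4].CS[C:7]#[CH:1]`

Let us begin with what is drawn on the board. An ortho-fluorophenyl ring sits on C6, and C6 is joined to N3, which carries S4 at the end of the chain. On the other partner, a methylthio group sits on C7, and C1 carries a hydrogen. Written out in full, the step is `Fc1ccccc1[C:6]#[N+:3][S-:4].CS[C:7]#[CH:1]>>CS[c:7]1[c:6](-c2ccccc2F)[n:3][s:4][cH:1]1`.

As drawn, from left to right, this step is a 1,3-dipolar cycloaddition of a nitrile sulfide to an alkyne.

The new bonds are C6-C7 and S4-C1. The product carries a five-membered ring.

What should we look for before any number? The forecaster reasoned that the dipole was a high-energy species with a fragile nitrogen-sulfur bond. The new ring should be very stable, so the step should release a great deal of energy. The forecaster reasoned that a reactive dipole and a small alkyne should keep the barrier down. It also reasoned that joining C6 to the substituted C7 and S4 to C1 was the less matched pairing, and that this should push the barrier up somewhat.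

Now we need a convention for the numbers: energies are given in electronic energy at ωB97M-V/def2-TZVP//B3LYP-D3(BJ)/def2-SVP in the gas phase, unless something else is named, and a barrier is counted from the separated molecules. The calculation finds a barrier in electronic energy above the separated molecules at ωB97M-V/def2-TZVP//B3LYP-D3(BJ)/def2-SVP in the gas phase that comes to 8.9 kcal/mol. The blind forecast of 14.0 kcal/mol for the barrier in electronic energy above the separated molecules at ωB97M-V/def2-TZVP//B3LYP-D3(BJ)/def2-SVP in the gas phase lies 5.1 kcal/mol over the calculated value.

Let us walk along the kinds of energy for this one saddle point. With the zero-point term in place, we write a barrier in electronic energy with zero-point energy above the separated molecules at ωB97M-V/def2-TZVP//B3LYP-D3(BJ)/def2-SVP in the gas phase that comes to 9.3 kcal/mol. Enthalpy brings a barrier in enthalpy above the separated molecules at ωB97M-V/def2-TZVP//B3LYP-D3(BJ)/def2-SVP in the gas phase that comes to 9.1 kcal/mol.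

The free energy of activation is the difference in Gibbs free energy between the saddle point and the starting molecules, the quantity that enters the rate constant.

The harmonic treatment gives a barrier in free energy (harmonic, 1 atm) above the separated molecules at ωB97M-V/def2-TZVP//B3LYP-D3(BJ)/def2-SVP in the gas phase that comes to 21.2 kcal/mol. The other treatment of the low modes leads to a barrier in free energy (low modes after Grimme, 1 atm) above the separated molecules at ωB97M-V/def2-TZVP//B3LYP-D3(BJ)/def2-SVP in the gas phase that comes to 22.4 kcal/mol. Back in the harmonic treatment, a change of standard state brings us to a barrier in free energy (harmonic, 1 M) above the separated molecules at ωB97M-V/def2-TZVP//B3LYP-D3(BJ)/def2-SVP in the gas phase that comes to 19.3 kcal/mol. With the low modes treated the other way as well, we arrive at a barrier in free energy (low modes after Grimme, 1 M) above the separated molecules at ωB97M-V/def2-TZVP//B3LYP-D3(BJ)/def2-SVP in the gas phase that comes to 20.5 kcal/mol.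

So far, every count has begun at the separated molecules. The two partners can also meet first, and we can start the count there. From that zero we write a barrier in electronic energy above the complex of the two partners at ωB97M-V/def2-TZVP//B3LYP-D3(BJ)/def2-SVP in the gas phase that comes to 15.5 kcal/mol. In free energy, the same zero carries a barrier in free energy (harmonic, 1 M) above the complex of the two partners at ωB97M-V/def2-TZVP//B3LYP-D3(BJ)/def2-SVP in the gas phase that comes to 16.6 kcal/mol.

Where does the step lead? The two sides differ by a -85.7 kcal/mol reaction energy in electronic energy between the separate, relaxed molecules of the two sides at ωB97M-V/def2-TZVP//B3LYP-D3(BJ)/def2-SVP in the gas phase. The blind forecast of -66.0 kcal/mol for the reaction energy in electronic energy between the separate, relaxed molecules of the two sides at ωB97M-V/def2-TZVP//B3LYP-D3(BJ)/def2-SVP in the gas phase lies 19.7 kcal/mol over the calculated value. The path itself spans a -78.6 kcal/mol reaction energy in electronic energy between the minima at the two ends of the path at ωB97M-V/def2-TZVP//B3LYP-D3(BJ)/def2-SVP in the gas phase. The geometry level gives a -69.2 kcal/mol reaction energy in electronic energy between the minima at the two ends of the path at B3LYP-D3(BJ)/def2-SVP in the gas phase.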